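What sits on the atoms that react? In `CC[C:4]#[N+:1][CH2-:6]` the carbon C4 carries an ethyl group and is joined by a triple bond to N1, which bears the formal positive charge. C6 at the other end is a methylene end with two hydrogens and the formal negative charge. In `CC[C:5]#[C:9]C` the triple bond C5-C9 has an ethyl group on C5 and a methyl group on C9.

What has to be settled before any energy is named? Which carbon meets which. Two pairings exist. In path 2, drawn as `CC[C:4]#[N+:1][CH2-:6].CC[C:5]#[C:9]C>>CC[C:4]1=[N:1][CH2:6][C:9](C)=[C:5]1CC`, C4-C5 forms and C6-C9 forms. In path 1, drawn as `CC[C:4]#[N+:1][CH2-:6].CC[C:5]#[C:9]C>>CC[C:4]1=[N:1][CH2:6][C:5](CC)=[C:9]1C`, C4-C9 forms and C6-C5 forms. Each product, `CC[C:4]1=[N:1][CH2:6][C:9](C)=[C:5]1CC` on path 2 and `CC[C:4]1=[N:1][CH2:6][C:5](CC)=[C:9]1C` on path 1, holds a five-membered ring with one nitrogen. Both rings carry the same three alkyl groups, in different places. On path 2 the ethyl groups stand on C4 and C5, two carbons now bonded to each other, and the methyl-bearing C9 is bonded to C6. On path 1 the ethyl-bearing C5 is bonded to C6, and the methyl-bearing C9 stands between the two ethyl-bearing carbons.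

What could one say from the structures alone? The forecaster reasoned that methyl and ethyl would donate to nearly the same degree. It reasoned that the orbitals would therefore show almost no preference between the two orientations. The two ethyl groups on path 2 would have to pass one another as C4-C5 closes. That extra encounter should be small, since the difference would be one methylene group free to rotate aside. The forecaster expected that the two barriers would be effectively the same and that path 1 would be slightly favoured.

The setting, unless another is named: electronic energy, ωB97M-V/def2-TZVP//B3LYP-D3(BJ)/def2-SVP, the gas phase, with a barrier measured from the separated molecules. The blind forecast that the two barriers would come out about the same holds: the barrier in electronic energy above the separated molecules at ωB97M-V/def2-TZVP//B3LYP-D3(BJ)/def2-SVP in the gas phase on path 1, 11.2 kcal/mol, and that on path 2, 11.2 kcal/mol, are about the same.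

How wide is the gap when the two are set against each other? The barrier in electronic energy above the separated molecules at ωB97M-V/def2-TZVP//B3LYP-D3(BJ)/def2-SVP in the gas phase of path 2 and that of path 1 lie 0.0 kcal/mol apart, which counts as about the same. Path 2 and path 1 lie too close to name a winner.

Could the products separate the two paths? The reaction energy in electronic energy between the separate, relaxed molecules of the two sides at ωB97M-V/def2-TZVP//B3LYP-D3(BJ)/def2-SVP in the gas phase on path 1, -93.8 kcal/mol, and that on path 2, -94.0 kcal/mol, are about the same.

What do the two transition states look like in their bonds and charges? By bond order is meant the Wiberg bond order in the IAO basis, by charge the IAO charge, at B3LYP-D3(BJ)/def2-SVP. The transition state is early in both paths. How do the two forming bonds of each path stand to each other? At the transition state of path 1, C6-C5 and C4-C9 are about equally far along, and C6-C9 and C4-C5 are about equally far along at the transition state of path 2. Do the paths part anywhere in the measures of the whole ring-closing event? The two paths are about the same in the mean share of their change in bond order that the two forming bonds have made, the charge on C4, the charge on C6 and the synchronicity, all at the transition state.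

The alkyne carbons are still to be read. C4 meets C9 on path 1 and C5 on path 2, and C6 meets the other alkyne carbon in each case. Path 1 carries a charge of -0.07 e on C9 at the transition state of path 1 and a charge of -0.10 e on C5. Path 2 carries a charge of -0.08 e on C5 at the transition state of path 2 and a charge of -0.09 e on C9.

What do the two barriers come to at the level that supplied the geometries? The barrier in electronic energy above the separated molecules at B3LYP-D3(BJ)/def2-SVP in the gas phase on path 1, 8.7 kcal/mol, and that on path 2, 8.7 kcal/mol, are about the same.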